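The ring in which the bonds of this step change has five atoms, and the labels in the reaction as drawn name them: `C[S@@:4]([CH2:1][C:7](OC(F)(F)F)=[CH2:2])=[O:3]>>C[S:4][O:3][CH2:2][C:7](OC(F)(F)F)=[CH2:1]`. The step drawn here, read from left to right, is a [2,3]-sigmatropic rearrangement of an allylic sulfoxide or selenoxide (the Mislow-Evans type). Going round the ring from the sulfur, one meets S4, C1, C7, C2 and O3, and O3 closes the circuit back to S4.

In the reactant, S4 carries a methyl group, a doubly bonded O3 and the methylene carbon C1. C1 is joined to C7, which bears the trifluoromethoxy group and a double bond to the terminal methylene carbon C2. S4 carries a stereo mark in the reactant, and the product has none at that atom. In the product, C2 carries O3, O3 carries S4, and S4 keeps its methyl group, while C1 has become the terminal methylene carbon. C7 keeps the trifluoromethoxy group on both sides of the arrow.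

Reading the two sides against each other, C2-O3 forms and C1-S4 breaks. C7-C1 rises to a double bond, C2-C7 drops to a single bond, and S4-O3 drops to a single bond.

These atoms are the ones to follow along the path. For all that comes, barriers are counted from the minimum at the reactant end of the path; unless something else is named they are given in electronic energy, in the gas phase, at B3LYP-D3(BJ)/def2-SVP. Likewise, the charges are IAO charges and the bond orders are of Wiberg's kind, in the IAO basis. The path has a single stage.

What stands at C2-O3 and C1-S4 in the middle of the stretch in which they change? 50% into the stretch of the path in which the bonds change, the electronic energy at B3LYP-D3(BJ)/def2-SVP in the gas phase stands at 12.8 kcal/mol above the minimum at the reactant end of the path; C2-O3 is 2.17 Å long (bond order 0.28), C1-S4 is 2.39 Å long (0.43).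

Where does the transition state lie? The transition state lies at 57% of the stretch of the path in which the bonds change.

How high does it stand above the reactant end? The computed saddle point carries a barrier of 13.2 kcal/mol in electronic energy above the minimum at the reactant end of the path at B3LYP-D3(BJ)/def2-SVP in the gas phase. Beside it stands a barrier of 26.3 kcal/mol in electronic energy above the minimum at the reactant end of the path at ωB97M-V/def2-TZVP//B3LYP-D3(BJ)/def2-SVP in the gas phase.

How far have C2-O3 and C1-S4 changed in bond order at that saddle point? The two forming and breaking bonds have made 47% of their change in bond order at the transition state, on average: by that measure (under 40% early, over 60% late) it is central; where it lies on the way, in per cent of the stretch, is another measure.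

The atoms to read now are C2 and O3 on one side of the ring, C1 and S4 on the other: 99% into the stretch of the path in which the bonds change, the electronic energy at B3LYP-D3(BJ)/def2-SVP in the gas phase stands at 0.8 kcal/mol below the minimum at the reactant end of the path; C2-O3 is 1.47 Å long (bond order 0.90), C1-S4 is 2.89 Å long (0.04). The point at 99% of that stretch is not the path's end: its energy stands 9.6 kcal/mol above the minimum at the product end of the path. The calculation gives a reaction energy of -10.4 kcal/mol in electronic energy between the minima at the two ends of the path at B3LYP-D3(BJ)/def2-SVP in the gas phase. Oxidised sulfur needs a larger basis than def2-SVP. With the geometries unchanged, a better level, ωB97M-V/def2-TZVP, gives this step a reaction energy of +0.8 kcal/mol. By experiment, the equilibrium between an allylic sulfoxide and its sulfenate usually lies on the side of the sulfoxide.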